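Which bonds change when this ring gives up carbon monoxide, and how far does its barrier depend on the kind of calculation?

Start from the groups that sit on the reacting atoms in the reaction as drawn: `COC(=O)[C:4]1=[C:8](C(=O)OC)[C:10](=[O:9])[C:7](=[O:1])[O:5]1>>COC(=O)[C:4]([C:8](C(=O)OC)=[C:10]=[O:9])=[O:5].[C-:7]#[O+:1]`. The step drawn here, read from left to right, is a loss of carbon monoxide from a furan-2,3-dione to an alpha-oxoketene.

The reactant holds a five-membered ring made of C4, C8, C10, C7 and O5. C4 and C8 each carry a methyl ester group, and a double bond joins these two ring carbons. C10, the ring neighbour of C8, is a ketone carbon with O9 as its oxygen outside the ring. C7, the ring neighbour of C10, bears O1 as a carbonyl oxygen and is also bonded to the ring oxygen O5, so C7 is the carbonyl carbon of a cyclic ester. O5 completes the ring through its single bond to C4.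

The two ring bonds at C7 are the ones that go: O5-C7 breaks and C7-C10 breaks. C7 and O1 leave the ring as carbon monoxide, in which C7-O1 rises to a triple bond. In the same step, O5-C4 rises to a double bond, C8-C4 drops to a single bond and C10-C8 rises to a double bond. The other product is an open chain: C4 is now a ketone carbon bearing O5 and its ester group, and C8, still bearing its own ester group, forms a ketene unit with C10 and O9. The ester groups stay as drawn.

Geometries from B3LYP-D3(BJ)/def2-SVP; on them electronic energies in the gas phase, barriers from the reactant at its lowest located minimum. This step's barrier is 22.8 kcal/mol at B3LYP-D3(BJ)/def2-SVP and 22.7 kcal/mol at ωB97M-V/def2-TZVP: it moves by -0.1 kcal/mol. Its class, 219 steps computed alike, has a median of -0.5 kcal/mol for that change, with eight of ten from -2.4 kcal/mol to +0.3 kcal/mol: this step lies inside that span. The class's median move, -0.5 kcal/mol, is small: what counts on a next step of this class computed alike is the allowance: the barrier at B3LYP-D3(BJ)/def2-SVP with the median added came within 1.9 kcal/mol of the barrier at ωB97M-V/def2-TZVP in eight of ten or more of these steps. For this step the sum is 22.3 kcal/mol and the barrier at ωB97M-V/def2-TZVP 22.7 kcal/mol: 0.4 kcal/mol apart, within the allowance.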